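Let us put the reaction on the board: `C/[CH:8]=[CH:2]/[CH:1]=[CH2:5].FC[CH:7]=[O:6]>>C[C@H:8]1[CH:2]=[CH:1][CH2:5][O:6][C@@H:7]1CF`. The diene `[CH2:5]=[CH:1]/[CH:2]=[CH:8]/C` has a methyl group on C8 and a methylene end at C5. The aldehyde `[O:6]=[CH:7]CF` brings C7 and O6, with a fluorine on the carbon bonded to C7. In the other member the diene stays and the partner is `CN(C)C(=O)C[CH:7]=[O:6]`, with a dimethylcarbamoyl group on that carbon in place of the fluorine. C8-C7 forms and C5-O6 forms. The product `C[C@H:8]1[CH:2]=[CH:1][CH2:5][O:6][C@@H:7]1CF` is a ring of six atoms with one oxygen in it. The group we changed sits on no atom that gains a bond. Its carbon stands next to C7.

What would one make of this from the structures alone? The forecaster reasoned that neither group would be conjugated with the reacting carbonyl. It thought both would act chiefly through their inductive pull. The forecaster judged fluorine the stronger inductive acceptor by a clear margin. Fluorine was expected to lower the carbonyl acceptor orbital further and make C7 more electrophilic. The forecaster argued that the nitrogen lone pair would partly quench the electron-poor character of the amide carbonyl. The forecaster concluded that the fluoro member would have the lower barrier and guessed a size for the gap.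

Unless the sentence names something else, read every energy as electronic energy at ωB97M-V/def2-TZVP on geometries from B3LYP-D3(BJ)/def2-SVP in the gas phase and every barrier as measured from the separated molecules. The blind forecast that the fluoro member would have the lower barrier does not hold: the barrier in electronic energy above the separated molecules at ωB97M-V/def2-TZVP//B3LYP-D3(BJ)/def2-SVP in the gas phase for the dimethylcarbamoyl member, 24.7 kcal/mol, is lower than that for the fluoro member, 26.5 kcal/mol. On the gap, the blind forecast of 1.5 kcal/mol for the gap by which the fluoro member would lie below the other, both barriers taken in electronic energy above the separated molecules at ωB97M-V/def2-TZVP//B3LYP-D3(BJ)/def2-SVP in the gas phase, came out 3.3 kcal/mol too large. Stepping from one member to the other, the barrier in electronic energy above the separated molecules at ωB97M-V/def2-TZVP//B3LYP-D3(BJ)/def2-SVP in the gas phase of the fluoro member lies 1.8 kcal/mol above that of the dimethylcarbamoyl member.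

Now we draw each transition state, where the reacting atoms form a ring of six atoms and the shape is exo in both members. Charges are IAO charges and bond orders are Wiberg bond orders in the IAO basis, at B3LYP-D3(BJ)/def2-SVP. We ask about C8-C7, the new bond at the carbon beside our change, and then about C5-O6. The two members are about the same in the share of its change in bond order that C8-C7 has made, the share of its change in bond order that C5-O6 has made, the charge on C8, the charge on C5 and the charge on C7, all at the transition state. On where each sits along the path, the transition state is central in both members.

What about the oxygen, the one reacting atom we have left? At the saddle points we have O6 with a charge of -0.43 e at the transition state of the fluoro member and O6 with a charge of -0.45 e at the transition state of the dimethylcarbamoyl member.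

Where does the step end? For the two products, the reaction energy in electronic energy between the separate, relaxed molecules of the two sides at ωB97M-V/def2-TZVP//B3LYP-D3(BJ)/def2-SVP in the gas phase for the dimethylcarbamoyl member, -27.3 kcal/mol, and that for the fluoro member, -27.5 kcal/mol, are about the same. Back at the barriers for a final look, the barrier in electronic energy above the separated molecules at B3LYP-D3(BJ)/def2-SVP in the gas phase for the fluoro member, 19.5 kcal/mol, is higher than that for the dimethylcarbamoyl member, 18.1 kcal/mol.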